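How does the silyl group get from oxygen to nitrogen in `C/[N:4]=[C:9](c1ccoc1)/[CH:7]=[CH:5]\[O:1][SiH:8](C)C>>C[N:4](/[C:9](c1ccoc1)=[CH:7]\[CH:5]=[O:1])[SiH:8](C)C`, and how high is the barrier?

Start with what sits on the atoms that matter. O1 carries the silicon atom Si8, and Si8 carries a hydrogen and two methyl groups. On its other side O1 is joined to C5, a carbon with one hydrogen, and C5 is doubly bonded to C7, which also has one hydrogen. C7 is bonded to C9, and C9 bears a furan ring, five-membered with one ring oxygen, attached through a ring carbon that is not bonded to that oxygen. C9 is doubly bonded to N4, an imine nitrogen, and N4 bears a methyl group.

Now walk along the chain: O1, C5, C7, C9, N4. One end is an oxygen with silicon on it, and the other end is a nitrogen with a methyl group and no silicon. The double bond between C7 and C5 is drawn with C9 and O1 on the same side.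

Next, read across the arrow. On the right, silicon stands on N4 and O1 has lost it. N4 keeps its methyl group and is singly bonded to C9, and the double bonds now lie between C9 and C7 and between C5 and O1. C5 with its hydrogen and O1 make an aldehyde group. The furan ring and the groups on silicon come through unchanged. So one bond to silicon is lost, one is made, and each of the two drawn double bonds shifts one place along the chain in the same step. What remains to ask is how much energy that passage takes.

Each number in a solvent rests on single points at the gas-phase geometries, in electronic energy at B3LYP-D3(BJ)/def2-SVP, and is set against the gas phase; the barrier is counted from the minimum at the reactant end of the path; up to 0.5 kcal/mol counts as about the same. In the calculation, the passage of Si8 from O1 to N4 has a barrier of 3.6 kcal/mol in the gas phase. In acetonitrile the conductor-like model lowers the barrier by 1.0 kcal/mol and SMD lowers it by 1.0 kcal/mol. In toluene the conductor-like model lowers the barrier by 0.6 kcal/mol and SMD lowers it by 0.4 kcal/mol: the second counts as about the same as in the gas phase. In the conductor-like model the barrier comes out about the same in acetonitrile and in toluene: 0.4 kcal/mol apart. Charges are IAO charges. The labelled atoms are the oxygen O1, the chain carbons C5, C7 and C9, the imine nitrogen N4 and the silicon Si8; at them N4-Si8 forms, O1-Si8 breaks, C9-C7 rises to a double bond, C5-O1 rises to a double bond, N4-C9 drops to a single bond and C7-C5 drops to a single bond. Signs aside, the labelled atoms bear about as much charge at the transition state as at the reactant end of the path. Of every 100 steps computed alike whose labelled atoms bear about as much charge, signs aside, at the transition state, acetonitrile in the conductor-like model lowers the barrier in 51, leaves it about the same in 33 and raises it in 16: this step is one of the 51 with the lower barrier; in SMD acetonitrile lowers this step's barrier.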